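The step `Cc1cc(-c2cccc(C#N)c2)c[c:3]([N:9]=[N+:7]=[N-:1])[n:2]1>>Cc1cc(-c2cccc(C#N)c2)c[c:3]2[n:9][n:7][n:1][n:2]12` has one bond to make, N2-N1, and no bond to break as drawn. N2 is a nitrogen of the six-membered ring, C3 is the ring carbon next to it, and C3 carries the azide chain of N9, N7 and N1. N1, the end atom of that chain, becomes bonded to N2. This closes a new five-membered ring of N2, C3, N9, N7 and N1, which shares the edge between N2 and C3 with the six-membered ring. C3-N9 gains double-bond character. The formal charges drawn on N7 and N1 are gone in the product. The methyl group and the cyanophenyl group stand on other ring carbons, outside the labelled atoms.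

As drawn, from left to right, this step is an azide-tetrazole ring closure.

How high is the saddle point between these two structures, and on which side of zero does the reaction energy lie? How far do those numbers differ from one level to the next? The saddle point and the minima on both sides were optimised at B3LYP-D3(BJ)/def2-SVP in the gas phase, and every other level here is a single point on those geometries.

Unless something else is named, an energy here is an electronic energy at B3LYP-D3(BJ)/def2-SVP in the gas phase and a barrier is counted from the reactant at its lowest located minimum. For the closure of N2-N1, the calculation finds a 20.0 kcal/mol barrier above the reactant at its lowest located minimum, in electronic energy at B3LYP-D3(BJ)/def2-SVP in the gas phase. Between the two ends of the step stands a reaction energy of -0.4 kcal/mol between the reactant and the product, each at its lowest located minimum, in electronic energy at B3LYP-D3(BJ)/def2-SVP in the gas phase.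

What does B3LYP/def2-SVP give on these geometries? The step now has a 20.8 kcal/mol barrier above the reactant at its lowest located minimum, in electronic energy at B3LYP/def2-SVP//B3LYP-D3(BJ)/def2-SVP in the gas phase. Its two ends are separated by a reaction energy of 0.8 kcal/mol between the reactant and the product, each at its lowest located minimum, in electronic energy at B3LYP/def2-SVP//B3LYP-D3(BJ)/def2-SVP in the gas phase. Going from B3LYP-D3(BJ)/def2-SVP to B3LYP/def2-SVP//B3LYP-D3(BJ)/def2-SVP, in electronic energy in the gas phase, moves the barrier, counted from the reactant at its lowest located minimum, by 0.8 kcal/mol: the two values count as about the same.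

The next question concerns another basis set: what does B3LYP-D3(BJ)/def2-TZVP give? The computed saddle point stands at a 20.0 kcal/mol barrier above the reactant at its lowest located minimum, in electronic energy at B3LYP-D3(BJ)/def2-TZVP//B3LYP-D3(BJ)/def2-SVP in the gas phase. For the two ends, the entry is a reaction energy of 0.2 kcal/mol between the reactant and the product, each at its lowest located minimum, in electronic energy at B3LYP-D3(BJ)/def2-TZVP//B3LYP-D3(BJ)/def2-SVP in the gas phase. Going from B3LYP-D3(BJ)/def2-SVP to B3LYP-D3(BJ)/def2-TZVP//B3LYP-D3(BJ)/def2-SVP, in electronic energy in the gas phase, moves the barrier, counted from the reactant at its lowest located minimum, by 0.0 kcal/mol: the two values count as about the same.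

Two further names remain, and ωB97M-V/def2-TZVP comes next. On the same structures, the step has a 19.8 kcal/mol barrier above the reactant at its lowest located minimum, in electronic energy at ωB97M-V/def2-TZVP//B3LYP-D3(BJ)/def2-SVP in the gas phase. Its ends are separated by a reaction energy of -5.4 kcal/mol between the reactant and the product, each at its lowest located minimum, in electronic energy at ωB97M-V/def2-TZVP//B3LYP-D3(BJ)/def2-SVP in the gas phase. Going from B3LYP-D3(BJ)/def2-SVP to ωB97M-V/def2-TZVP//B3LYP-D3(BJ)/def2-SVP, in electronic energy in the gas phase, moves the barrier, counted from the reactant at its lowest located minimum, by 0.2 kcal/mol: the two values count as about the same.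

What remains is ωB97X-D/def2-TZVP. Here the saddle point stands at a 21.4 kcal/mol barrier above the reactant at its lowest located minimum, in electronic energy at ωB97X-D/def2-TZVP//B3LYP-D3(BJ)/def2-SVP in the gas phase. The two ends of the step show a reaction energy of -4.2 kcal/mol between the reactant and the product, each at its lowest located minimum, in electronic energy at ωB97X-D/def2-TZVP//B3LYP-D3(BJ)/def2-SVP in the gas phase. Going from B3LYP-D3(BJ)/def2-SVP to ωB97X-D/def2-TZVP//B3LYP-D3(BJ)/def2-SVP, in electronic energy in the gas phase, raises the barrier, counted from the reactant at its lowest located minimum, by 1.4 kcal/mol.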